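Which bonds between the labelled atoms have to be made and which have to change in `[N-:3]=[N+:4]=[O:1].O=C(Oc1ccccc1)[CH:5]=[CH2:8]>>O=C(Oc1ccccc1)[C@@H:5]1[O:1][N:4]=[N:3][CH2:8]1`, and what stands at those atoms?

As drawn, from left to right, this step is a 1,3-dipolar cycloaddition of nitrous oxide to an alkene.

Two bonds have to be made: O1-C5 and N3-C8. None is broken outright. O1-N4 drops to a single bond, and C5-C8 drops to a single bond. N3-N4 is drawn as a double bond on both sides of the arrow.

The first molecule, nitrous oxide, is a chain of three atoms with no hydrogen: N3 at one end, N4 in the middle and O1 at the other end. As drawn, N3 carries a formal negative charge, N4 carries a formal positive charge and O1 is neutral. Double bonds join N4 to both of its neighbours. The two ends of this chain, N3 and O1, take up the new bonds.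

The second molecule is the phenyl ester of acrylic acid. C8 is a methylene end with two hydrogens and no other group. C5 carries one hydrogen and the ester group, attached through its carbonyl carbon. The singly bonded oxygen of the ester carries the phenyl ring.

New in the product is a ring of five atoms. In it, O1 is bonded to C5, the carbon with the ester group, and N3 is bonded to C8, the methylene end. The formal charges are gone, and C5 is a stereocentre as drawn, bearing O1, C8, the ester group and one hydrogen.

Both barriers are electronic energies in the gas phase, counted from the separated molecules, on geometries from B3LYP-D3(BJ)/def2-SVP.

This step's barrier reads 30.5 kcal/mol at M06-2X/def2-TZVP and 27.6 kcal/mol at ωB97M-V/def2-TZVP, a move by -2.9 kcal/mol.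

The class's own record, 75 steps computed alike: a median move of -3.1 kcal/mol, eight of ten from -3.5 kcal/mol to -2.7 kcal/mol: this step lies inside that span.

Add the class's median to a barrier at M06-2X/def2-TZVP: in eight of ten or more of these steps the sum lay within 0.4 kcal/mol of the barrier at ωB97M-V/def2-TZVP; on a next step of the class allow for as much.

On this step itself 30.5 kcal/mol with the median added gives 27.4 kcal/mol, 0.2 kcal/mol from the 27.6 kcal/mol at ωB97M-V/def2-TZVP: within that allowance.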